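`C[C@:2]1(c2ccccc2F)[CH2:7][C:3](=O)[O:5]1>>C[C:2](c1ccccc1F)=[CH2:7].O=[C:3]=[O:5]`

`CCC[C@@:2]1(C)[CH2:7][C:3](=O)[O:5]1>>CCC[C:2](C)=[CH2:7].O=[C:3]=[O:5]`

As drawn, from left to right, either reaction is a loss of carbon dioxide from a beta-lactone ([2+2] cycloreversion to an alkene).

What stays the same comes first. The 2-fluorophenyl member and the propyl member each start from a four-membered lactone ring of three carbons and one oxygen. In both drawings, C2 is the ring carbon that carries two groups and is bonded to the ring oxygen O5. C7 is the ring methylene between C2 and C3, and C3 is the carbonyl carbon, also bonded to O5. One of the two groups on C2 is a methyl group in both members. Two bonds break, C7-C3 and C2-O5. C7-C2 rises to a double bond, and O5-C3 rises to a double bond. One product is carbon dioxide, built from C3, O5 and the carbonyl oxygen. The other is an alkene with C7 as its methylene end and C2 as its inner carbon. The one change is the second group on C2, an atom with a bond that breaks. In the 2-fluorophenyl member it is a benzene ring joined directly to C2, with fluorine on the ring carbon next to the point of attachment. In the propyl member it is a straight chain of three carbons joined to C2 through its end carbon.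

At 1.0 kcal/mol or less a gap counts as too close to call; each structure is the one optimised at B3LYP-D3(BJ)/def2-SVP, whatever the level of its energy; the numbers compared are electronic energies in the gas phase; the two barriers have the same kind of zero: the reactant at its lowest located minimum.

At B3LYP-D3(BJ)/def2-SVP the barrier is 33.1 kcal/mol for the 2-fluorophenyl member and 33.5 kcal/mol for the propyl member: the two lie 0.4 kcal/mol apart, too close to call.

At ωB97M-V/def2-TZVP, the 2-fluorophenyl member has a barrier of 39.9 kcal/mol and the propyl member one of 38.0 kcal/mol; the gap is 1.9 kcal/mol, and the lower barrier is the propyl member's.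

The barriers move by +6.8 kcal/mol for the 2-fluorophenyl member and by +4.5 kcal/mol for the propyl member between B3LYP-D3(BJ)/def2-SVP and ωB97M-V/def2-TZVP; the gap between the two, counted as the propyl member's barrier less the 2-fluorophenyl member's, changes from +0.4 kcal/mol to -1.9 kcal/mol, by 2.3 kcal/mol.

Taking the counted pairs of the class together, 196 pairs of 106 reactions, the median size of a barrier's move is 6.1 kcal/mol, that of a gap's move 0.8 kcal/mol; 2.0 kcal/mol or less is the move of eight gaps in ten; 151 of the pairs have a gap that is called at B3LYP-D3(BJ)/def2-SVP: at ωB97M-V/def2-TZVP the order is kept in 119 of these, turned round in 4 and too close to call in 28; the count takes in this pair too.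

Should a further pair of this class come up, the gap at ωB97M-V/def2-TZVP is usually found within 2.0 kcal/mol of the gap at B3LYP-D3(BJ)/def2-SVP; the barriers themselves move at least twice as far: 6.1 kcal/mol in the median against 0.8 kcal/mol; these numbers leave aside how near either level comes to the truth.

The gap of this pair moves by 2.3 kcal/mol, which lies beyond the 2.0 kcal/mol that covers eight cases of ten; the order of the two is too close to call at B3LYP-D3(BJ)/def2-SVP and called at ωB97M-V/def2-TZVP, with the propyl member the lower.

How often such an estimate holds was counted on some computed cases of the class; for further cases it may hold less often.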